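Start with what the drawings show, and claim nothing beyond them. Two dienes meet one alkene, `CO/[CH:8]=[CH:9]/[N+](=O)[O-]`, which carries a methoxy group on C8 and a nitro group on C9. One diene, `[CH2:6]=[CH:1]/[CH:3]=[CH:5]/C`, has a methyl group on its end carbon C5; the other, `[CH2:6]=[CH:1]/[CH:3]=[CH:5]/OC`, has a methoxy group on C5. The opposite diene end, C6, is a bare methylene carbon in both. That one group is the whole change. Is it a bystander? It sits directly on a reacting atom, the carbon where C5-C9 forms, while C6-C8 forms at the other end of the diene. In the drawn products C1-C3 rises to a double bond, and C6-C1, C3-C5 and C8-C9 each drop to a single bond. The reacting atoms form a ring of six atoms at the exo transition state of each member.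

What might the group on C5 do? The forecaster reasoned that the oxygen lone pair of the methoxy group would feed directly into the diene. It reasoned that a methyl group would donate only weakly through its carbon-hydrogen bonds. The forecaster argued that a stronger donor at C5 would bring the barrier down overall. The forecaster expected the methoxy member to have the clearly lower barrier, with the gap set mainly by the difference in donor strength.

What follows is electronic energy at ωB97M-V/def2-TZVP on geometries from B3LYP-D3(BJ)/def2-SVP in the gas phase wherever nothing else is named, with each barrier counted from the separated molecules. Direction first. The blind forecast that the methoxy member would have the lower barrier holds: the barrier in electronic energy above the separated molecules at ωB97M-V/def2-TZVP//B3LYP-D3(BJ)/def2-SVP in the gas phase for the methyl member, 20.7 kcal/mol, is higher than that for the methoxy member, 18.9 kcal/mol. As for the size, the barrier in electronic energy above the separated molecules at ωB97M-V/def2-TZVP//B3LYP-D3(BJ)/def2-SVP in the gas phase of the methoxy member lies 1.8 kcal/mol below that of the methyl member. The blind forecast of 3.5 kcal/mol for the gap by which the methoxy member would lie below the other, both barriers taken in electronic energy above the separated molecules at ωB97M-V/def2-TZVP//B3LYP-D3(BJ)/def2-SVP in the gas phase, came out 1.7 kcal/mol too large, which counts as a hit.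

Two barriers leave the saddle points themselves unread. The varied group sits on C5. The next bond to ask about is C5-C9. Bond orders are Wiberg bond orders in the IAO basis, at B3LYP-D3(BJ)/def2-SVP. How long is that bond at each transition state? C5-C9 at the transition state of the methyl member, 2.48 Å, is shorter than that bond at the transition state of the methoxy member, 2.80 Å. And how much of its change in bond order has it made? The share of its change in bond order that C5-C9 has made at the transition state of the methoxy member, 13%, is smaller than that at the transition state of the methyl member, 25%.

C6-C8 is the other new bond, between the bare diene end and the methoxy-bearing carbon of the alkene. What is its length? C6-C8 at the transition state of the methoxy member, 1.92 Å, is shorter than that bond at the transition state of the methyl member, 1.98 Å. And its share of the change? The share of its change in bond order that C6-C8 has made at the transition state of the methyl member, 51%, and that at the transition state of the methoxy member, 54%, are about the same.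

How do the two new bonds stand against each other inside one member? C6-C8 is further along than C5-C9 at the transition state of the methyl member, and at the transition state of the methoxy member, C5-C9 is less advanced than C6-C8. Where on the path do the saddle points sit? The transition state is early in both members.

Where does the step end? The reaction energy in electronic energy between the separate, relaxed molecules of the two sides at ωB97M-V/def2-TZVP//B3LYP-D3(BJ)/def2-SVP in the gas phase for the methoxy member, -39.8 kcal/mol, is higher than that for the methyl member, -44.5 kcal/mol.

The geometries come with barriers of their own, and a careful reader will want those beside the others. The barrier in electronic energy above the separated molecules at B3LYP-D3(BJ)/def2-SVP in the gas phase for the methoxy member, 10.6 kcal/mol, is lower than that for the methyl member, 13.3 kcal/mol.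

Does the C5-C9 distance at the transition state go along with the barrier here?

In this pair the lower barrier in electronic energy above the separated molecules at ωB97M-V/def2-TZVP//B3LYP-D3(BJ)/def2-SVP in the gas phase goes with the longer C5-C9 distance at the transition state.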